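Question: what does "the barrier" of the step below amount to, and which numbers can be quoted for it?

Answer: The bonds to make and break are read from the drawing, `CC(C)(C)[CH2:1][C:3][O:7]C>>CC(C)(C)/[CH:1]=[CH:3]\[O:7]C`: H1-C3 forms and H1-C1 breaks. The step drawn here, read from left to right, is a 1,2-shift of hydrogen in a singlet carbene. In the reactant, C3 has two neighbours, C1 and O7, and O7 carries a methyl group. C1 carries a tert-butyl group, H1 and a second hydrogen. In the product, the former H1 stands on C3, C1 keeps the tert-butyl group and the second hydrogen, and C1-C3 rises to a double bond. The methoxy group stays on C3 in the drawing.

Several questions are open. How high does the saddle point between these two structures lie? From which starting point is that height counted, and what does another starting point give? How far does the number move when the level of theory changes on the same geometries? How far does it move when a continuum solvent surrounds the molecule?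

Answering them takes a convention for the energies. Unless something else is named, an energy here is an electronic energy at ωB97M-V/def2-TZVP on geometries from B3LYP-D3(BJ)/def2-SVP in the gas phase and a barrier is counted from the reactant at its lowest located minimum. On that count, the saddle point of this step carries a barrier of 21.5 kcal/mol in electronic energy above the reactant at its lowest located minimum at ωB97M-V/def2-TZVP//B3LYP-D3(BJ)/def2-SVP in the gas phase.

The step begins from one molecule, so the count involves no pair of partners. A second zero remains available: the minimum reached at the reactant end of the path. From that point, the calculation places a barrier of 21.5 kcal/mol in electronic energy above the minimum at the reactant end of the path at ωB97M-V/def2-TZVP//B3LYP-D3(BJ)/def2-SVP in the gas phase on the saddle point.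

Now the level of theory. The geometries stay as they are, and the level used for the energy changes. On the geometries optimised at B3LYP-D3(BJ)/def2-SVP, the saddle point's and those of the minima on both sides, the barrier in electronic energy above the reactant at its lowest located minimum in the gas phase comes to 20.4 kcal/mol at B3LYP-D3(BJ)/def2-SVP, 21.0 kcal/mol at M06-2X/6-311+G(d,p), 20.7 kcal/mol at M06-2X/def2-TZVP and 21.5 kcal/mol at ωB97M-V/def2-TZVP. Each comparison then starts from the level that produced the geometries. In the first, going from B3LYP-D3(BJ)/def2-SVP to M06-2X/6-311+G(d,p)//B3LYP-D3(BJ)/def2-SVP, in electronic energy in the gas phase, moves the barrier, counted from the reactant at its lowest located minimum, by 0.6 kcal/mol: the two values count as about the same. In the second, going from B3LYP-D3(BJ)/def2-SVP to M06-2X/def2-TZVP//B3LYP-D3(BJ)/def2-SVP, in electronic energy in the gas phase, moves the barrier, counted from the reactant at its lowest located minimum, by 0.3 kcal/mol: the two values count as about the same.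

The last question concerns a continuum around the molecule. Two solvents appear here, each in two models. For the first solvent, the barrier, counted from the reactant at its lowest located minimum, moves by 0.2 kcal/mol on the way from the gas phase into a conductor-like polarizable continuum model of acetonitrile, at B3LYP-D3(BJ)/def2-SVP, in electronic energy: the two values count as about the same. With its second model, the barrier, counted from the reactant at its lowest located minimum, moves by 0.3 kcal/mol on the way from the gas phase into the SMD (solvation model based on density) continuum model of acetonitrile, at B3LYP-D3(BJ)/def2-SVP, in electronic energy: the two values count as about the same. For the second solvent, the barrier, counted from the reactant at its lowest located minimum, moves by 0.1 kcal/mol on the way from the gas phase into a conductor-like polarizable continuum model of toluene, at B3LYP-D3(BJ)/def2-SVP, in electronic energy: the two values count as about the same. With its second model, the barrier, counted from the reactant at its lowest located minimum, moves by 0.4 kcal/mol on the way from the gas phase into the SMD (solvation model based on density) continuum model of toluene, at B3LYP-D3(BJ)/def2-SVP, in electronic energy: the two values count as about the same.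

Where does the step lead? At the end of the path, the former H1 sits on C3 and C1-C3 is drawn as a double bond. The step has a reaction energy of -42.4 kcal/mol in electronic energy between the minima at the two ends of the path at B3LYP-D3(BJ)/def2-SVP in the gas phase. It also has a reaction energy of -39.2 kcal/mol in electronic energy between the minima at the two ends of the path at ωB97M-V/def2-TZVP//B3LYP-D3(BJ)/def2-SVP in the gas phase.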